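The question is which bonds change in this step, what barrier the calculation gives it, and what to allow for on a next step of its class.

In `C/[N:6]=[C:3](\O)O[CH2:7][C:9]#N>>C[N:6]([C:9]#N)[C@:3]1(O)O[CH2:7]1`, C3 of the reactant bears a hydroxyl group and an oxygen that links it to C7, and it is double-bonded to N6, which carries a methyl group; C7 is a methylene carbon that joins that oxygen to C9, the carbon of the cyano group.

The bonds that change in this step: a carbon-carbon bond forms, a carbon-nitrogen bond forms, a carbon-carbon bond breaks and a carbon-nitrogen double bond becomes a single bond; the members of its class, steps that start from one molecule, drawn from a public data set and recomputed here, share this pattern.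

Of a structure only the changing bonds, and which of them have an atom in common, decide on membership; 10 non-hydrogen atoms is the largest member's size.

The reactant is a single open-chain molecule with no ring and no formal charge, and its N6 and C9 are linked only through C3, the oxygen and C7. In the step, C7-C9 breaks and the cyano group moves from carbon to nitrogen, where N6-C9 forms. C7-C3 forms, and C3-N6 drops to a single bond. At the saddle point, C3, N6, C9 and C7 make up a ring of four atoms. The product is an epoxide: a three-membered ring of C3, C7 and the oxygen. In it, C3 bears the hydroxyl group and N6 and is a stereocentre as drawn, C7 is a ring methylene, and N6 bears the methyl group and the cyano group.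

Both barriers are electronic energies in the gas phase, counted from the minimum at the reactant end of the path, on geometries from B3LYP-D3(BJ)/def2-SVP.

Between B3LYP/def2-SVP and B3LYP-D3(BJ)/def2-SVP this step's barrier moves by -0.9 kcal/mol: from 81.1 kcal/mol to 80.2 kcal/mol.

Its class, 101 steps computed alike, has a median of -0.6 kcal/mol for that change, with eight of ten from -1.7 kcal/mol to 0.0 kcal/mol: this step lies inside that span.

The class's median move, -0.6 kcal/mol, is smaller than the allowance, so it is the allowance that counts; for a next step of this class computed alike, add the class's median to its barrier at B3LYP/def2-SVP and allow 1.1 kcal/mol either way for the barrier at B3LYP-D3(BJ)/def2-SVP: of the steps counted, eight of ten or more bear that out.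

If nothing is added, this step's barrier at B3LYP/def2-SVP is 0.9 kcal/mol off the one at B3LYP-D3(BJ)/def2-SVP; the class's median added gives a sum of 80.5 kcal/mol, 0.3 kcal/mol away: within the allowance.

This step is itself among the 101 steps counted.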